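Which groups sit on or next to the reacting atoms in `CCC(=O)[C@@H:5]1[CH2:2][C:8](c2ccccc2)=[N:4]1>>CCC(=O)/[CH:5]=[N:4]/[C:8](c1ccccc1)=[CH2:2]`? As drawn, from left to right, this step is a four-electron ring opening of a 1-azetine.

What does the reactant carry at each of these atoms? The reactant `CCC(=O)[C@@H:5]1[CH2:2][C:8](c2ccccc2)=[N:4]1` holds a four-membered ring of three carbons and one nitrogen, and the ring runs C5, C2, C8, N4 and back to C5. C8 bears a phenyl group and is joined to N4 by the double bond of the ring. C5 bears one hydrogen and a propanoyl group, whose carbonyl carbon is bonded directly to C5. With four different neighbours, C5 is the stereocentre of the reactant as drawn. C2 is a methylene group between C5 and C8, with two hydrogens and no substituent. N4 bears neither hydrogen nor substituent and has C5 and C8 as its two neighbours.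

Which bonds change? Four do, all of them bonds of the ring. C2-C5 breaks, and the ring opens there. C2-C8 rises to a double bond. N4-C5 rises to a double bond. C8-N4 drops to a single bond. The one bond that breaks is C2-C5, and the drawing shows no bond forming between atoms that were unbonded in the reactant. The carbonyl group of the propanoyl chain and the phenyl ring stand outside these changes.

What is new in the product? The product `CCC(=O)/[CH:5]=[N:4]/[C:8](c1ccccc1)=[CH2:2]` is an open chain in which N4 links two double bonds. C2 is now a methylene end on C8, and C5 now has three neighbours: N4, its hydrogen and the carbonyl carbon of the propanoyl group.

In this class one molecule passes through the saddle point; level, geometries and harmonic frequencies: B3LYP-D3(BJ)/def2-SVP, gas phase; both barriers count from the reactant at its lowest located minimum. Vibrations keep half a quantum each even at absolute zero: the zero-point energy; its change on the way to the saddle point goes into the barrier. The barrier goes from 32.1 kcal/mol in electronic energy to 30.3 kcal/mol with zero-point energy: by -1.8 kcal/mol. Four in five of 329 counted reactions of the class show a correction from -2.1 kcal/mol to -1.5 kcal/mol, median -1.8 kcal/mol. Taking 1.8 kcal/mol off the electronic barrier of each of these reactions gave the one with zero-point energy to within 0.3 kcal/mol in at least four cases in five: the margin to keep. For this reaction the median correction gives 30.3 kcal/mol, the computed barrier 30.3 kcal/mol: a gap of 0.0 kcal/mol, inside the margin.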